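`C/[CH:5]=[CH:3]\C.C[C:9](=[CH:2]N)[CH3:1]`

Start with the bonds, and keep your eye on the labels. Two bonds form: C2-C5 forms between the two molecules, and H1-C3 forms as the hydrogen arrives on the alkene carbon. One bond breaks: C1-H1 breaks at the methyl group of the amine partner. Here is the whole change: `C/[CH:5]=[CH:3]\C.C[C:9](=[CH:2]N)[CH3:1]>>C[C:9]([CH:2](N)[CH:5](C)[CH2:3]C)=[CH2:1]`. What goes with it in the drawing? C1-C9 rises to a double bond, C9-C2 drops to a single bond, and C5-C3 drops to a single bond.

Who are the partners? One is `C/[CH:5]=[CH:3]\C`, the other is `C[C:9]([CH3:1])=[CH:2]N`, and they end as the single molecule `[CH2:1]=[C:9](C)[CH:2](N)[CH:5](C)[CH2:3]C`. Follow the atoms round at the saddle point: C1, H1, C3, C5, C2, C9 and back to C1. The reacting atoms there form a ring of six atoms.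

Now you need an energy, and an energy always belongs to some level. A word on conventions: energies are given in electronic energy at B3LYP-D3(BJ)/def2-SVP in the gas phase, unless something else is named, and a barrier is counted from the separated molecules. The saddle point and the minima on both sides were optimised at that level, and every other level is a single point on those structures.

How high is the barrier, and how does the number differ with the level you name? For this step, with the saddle point and the minima on both sides kept as optimised at B3LYP-D3(BJ)/def2-SVP, the barrier in electronic energy above the separated molecules in the gas phase comes to 32.3 kcal/mol at B3LYP-D3(BJ)/def2-SVP, 41.2 kcal/mol at B3LYP/def2-SVP and 38.4 kcal/mol at M06-2X/def2-TZVP.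

Take the level that leaves out the dispersion term. What does that term do to the number? In this calculation, at B3LYP-D3(BJ)/def2-SVP, in electronic energy, the D3(BJ) dispersion term lowers the barrier, counted from the separated molecules, by 8.8 kcal/mol.

And the remaining level, with its other functional and other basis set? Here, set against B3LYP-D3(BJ)/def2-SVP, M06-2X/def2-TZVP//B3LYP-D3(BJ)/def2-SVP raises the barrier, counted from the separated molecules, by 6.1 kcal/mol, both in electronic energy in the gas phase.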